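Let me start with what is drawn. The dipole is `N#C[C:2]#[N+:4][O-:3]`. C2 carries a cyano group and is triple-bonded to N4. N4 bears the plus charge and O3 the minus charge. The alkene is `CO[C:6]1=[CH:5]CCCC1=O`, a six-membered ring. Its double bond joins C5 and C6. C6 carries a methoxy group and sits next to the ketone carbon. C5 carries one hydrogen and a ring methylene.

The dipole can land two ways round. I write both down. On path 2, C2-C5 forms and O3-C6 forms: `N#C[C:2]#[N+:4][O-:3].CO[C:6]1=[CH:5]CCCC1=O>>CO[C@:6]12C(=O)CCC[C@H:5]1[C:2](C#N)=[N:4][O:3]2`. On path 1, C2-C6 forms and O3-C5 forms: `N#C[C:2]#[N+:4][O-:3].CO[C:6]1=[CH:5]CCCC1=O>>CO[C@:6]12C(=O)CCC[C@H:5]1[O:3][N:4]=[C:2]2C#N`. In both, C5-C6 drops to a single bond and C2-N4 drops to a double bond. In both, the reacting atoms form a ring of five atoms at the transition state. The fork is only a matter of direction.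

Which way round, then? The forecaster reasoned that the cyano group would leave the dipole short of electrons. It reasoned that the filled orbital of the alkene would feed the empty orbital of the dipole. It thought that this empty orbital would sit mainly on C2. The forecaster argued that the methoxy group on C6 would push the filled orbital toward C5. It mistakenly assumed that the ketone would pull the same way, when in fact the ketone draws π electron density away from C5. That pairing of C2 with C5 and O3 with C6 should be the best electronic match. The forecaster reasoned that C6 would become quaternary and should take the small oxygen end. The carbon end with its cyano group should avoid C6. The forecaster expected that path 2 would have the lower barrier. It judged that the gap would be clear.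

Now I need energies. Unless something else is named, an energy here is an electronic energy at ωB97M-V/def2-TZVP on geometries from B3LYP-D3(BJ)/def2-SVP in the gas phase, and a barrier is counted from the separated molecules. The blind forecast that path 2 would have the lower barrier holds: the barrier in electronic energy above the separated molecules at ωB97M-V/def2-TZVP//B3LYP-D3(BJ)/def2-SVP in the gas phase on path 2, 9.8 kcal/mol, is lower than that on path 1, 15.2 kcal/mol. On the size of the gap, the blind forecast of 4.0 kcal/mol for the gap by which path 2 would lie below the other, both barriers taken in electronic energy above the separated molecules at ωB97M-V/def2-TZVP//B3LYP-D3(BJ)/def2-SVP in the gas phase, came out 1.4 kcal/mol too small, which counts as a hit.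

I fix the verdict on the barriers. Path 2 is favoured over path 1, of the paths computed, and the barrier in electronic energy above the separated molecules at ωB97M-V/def2-TZVP//B3LYP-D3(BJ)/def2-SVP in the gas phase of path 1 lies 5.4 kcal/mol above that of path 2.

Next I ask about the products. The reaction energy in electronic energy between the separate, relaxed molecules of the two sides at ωB97M-V/def2-TZVP//B3LYP-D3(BJ)/def2-SVP in the gas phase on path 1, -45.3 kcal/mol, is higher than that on path 2, -52.5 kcal/mol. One more pair of barriers belongs here. The barrier in electronic energy above the separated molecules at B3LYP-D3(BJ)/def2-SVP in the gas phase on path 2, 4.1 kcal/mol, is lower than that on path 1, 10.3 kcal/mol.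

Now I go to the transition states themselves. Charges are IAO charges and bond orders are Wiberg bond orders in the IAO basis, at B3LYP-D3(BJ)/def2-SVP. The transition state is early in both paths. How far have the new bonds come? The mean share of their change in bond order that the two forming bonds have made at the transition state of path 2, 17%, is smaller than that at the transition state of path 1, 26%. How evenly do the two new bonds grow? The synchronicity at the transition state of path 2, 0.58, is smaller than that at the transition state of path 1, 0.92. O3-C5 and C2-C6 are about equally far along at the transition state of path 1.

I turn to the charges, one atom at a time. Path 2 has 0.17 e on C6 at the transition state of path 2 and -0.16 e on C5. Path 1 has 0.14 e on C6 at the transition state of path 1 and -0.08 e on C5. Then the carbon of the dipole: the charge on C2 at the transition state of path 2, -0.01 e, is more positive than that at the transition state of path 1, -0.05 e. The oxygen comes next. The charge on O3 at the transition state of path 1, -0.26 e, is more positive than that at the transition state of path 2, -0.30 e. Does the barrier go along with the charge on O3 at the transition state?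

In this pair the lower barrier in electronic energy above the separated molecules at ωB97M-V/def2-TZVP//B3LYP-D3(BJ)/def2-SVP in the gas phase goes with the more negative charge on O3 at the transition state.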